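Three bonds are made or broken in `C[N+:2](C)(C)[N-:1][C:3](=[O:7])[c:6]1cccc(Br)c1>>C[N:2](C)C.Brc1ccc[c:6]([N:1]=[C:3]=[O:7])c1`: C6-N1 forms, and C6-C3 and N1-N2 break. The step drawn here, read from left to right, is a Curtius-type rearrangement of an N-acyl aminimide, the carbon group passing from the acyl carbon to nitrogen as the tertiary amine leaves.

What sits at these atoms in the reactant `C[N+:2](C)(C)[N-:1][C:3](=[O:7])[c:6]1cccc(Br)c1`? N2 bears three methyl groups and a formal positive charge. It is bonded to N1, which has a formal negative charge and a single bond to the acyl carbon C3. C3 carries a double bond to O7 and a single bond to C6, a carbon of a benzene ring. The ring has a bromine on a carbon meta to C6.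

What comes out of the step? Two molecules stand on the right: `C[N:2](C)C`, trimethylamine, with N2 neutral, and `[O:7]=[C:3]=[N:1][c:6]1cccc(Br)c1`, an aryl isocyanate. New in the isocyanate is the C6-N1 bond, which puts the ring on N1. C3-N1 rises to a double bond, and C3 is now bonded to N1 and O7 alone.

Electronic energies in the gas phase, barriers from the reactant at its lowest located minimum; both levels on geometries from B3LYP-D3(BJ)/def2-SVP. From B3LYP-D3(BJ)/def2-SVP to ωB97M-V/def2-TZVP this step's barrier goes from 36.2 kcal/mol to 39.9 kcal/mol: by +3.7 kcal/mol. For that change the class's median is +3.9 kcal/mol over 33 steps computed alike; eight of ten lie between +3.6 kcal/mol and +5.6 kcal/mol; this step lies inside that span. The barrier at ωB97M-V/def2-TZVP of a next step computed alike is estimated by its barrier at B3LYP-D3(BJ)/def2-SVP with the class's median added, give or take 1.7 kcal/mol: for eight of ten or more of the counted steps the allowance was enough. This step's own barriers, 36.2 kcal/mol at B3LYP-D3(BJ)/def2-SVP and 39.9 kcal/mol at ωB97M-V/def2-TZVP, differ by 3.7 kcal/mol; the sum with the median, 40.1 kcal/mol, is 0.2 kcal/mol off, within the allowance. This step belongs to the 33 steps counted.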